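The methoxymethyl member: `COC/[CH:6]=[S+:2]/[O-:5].C[C:4]#[C:3]c1ccoc1>>COC[C@H:6]1[S:2][O:5][C:4](C)=[C:3]1c1ccoc1`. The cyanomethyl member: `N#CC/[CH:6]=[S+:2]/[O-:5].C[C:4]#[C:3]c1ccoc1>>C[C:4]1=[C:3](c2ccoc2)[C@@H:6](CC#N)[S:2][O:5]1`. The pair shown is made of two reactions of a single class: from left to right as drawn, a 1,3-dipolar cycloaddition of a sulfine (a thiocarbonyl oxide) to an alkyne each time.

The single change between the two structures is the group on C6: a methoxymethyl group in the methoxymethyl member, a cyanomethyl group in the cyanomethyl member. The left-hand side of each reaction holds two molecules. One is the sulfine, in which C6 is double-bonded to S2, with a positive formal charge on S2 and a negative one on O5. The other is an alkyne with a triple bond C3-C4, a methyl group on C4 and a furan ring on C3. The right-hand side holds one molecule, with a five-membered ring of C6, S2, O5, C4 and C3. Two bonds form, the new bonds C6-C3 and O5-C4, and no bond is gone outright. C6-S2 drops to a single bond, C3-C4 is a double bond on the right, and the formal charges on S2 and O5 are gone. On each side the varied group is attached directly to C6, an atom whose bonds change. A methylene carbon joins it to C6 in both members, and the methoxy or cyano end stands on that carbon.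

The same structures, optimised at B3LYP-D3(BJ)/def2-SVP, are used for both kinds of energy, and the harmonic frequencies come from that level; two reaction energies within 1.0 kcal/mol of each other are too close to call; otherwise the more negative one is named as the lower; for both members the reaction energy is taken between the separate, relaxed molecules of the two sides, right-hand side less left-hand side; the four reaction energies are computed at B3LYP-D3(BJ)/def2-SVP for the gas phase; each free energy is that of ideal gases at 1 atm and 298.15 K; where two molecules become one, the free motion of two is traded for vibration in one, and the entropy so lost puts the reaction energy in free energy above the electronic one. In electronic energy, -65.1 kcal/mol is computed as the reaction energy of the methoxymethyl member, -67.0 kcal/mol as that of the cyanomethyl member; the difference comes to 1.9 kcal/mol, and the lower value belongs to the cyanomethyl member. For the reaction energy in free energy the calculation returns -45.5 kcal/mol for the methoxymethyl member and -48.0 kcal/mol for the cyanomethyl member; the difference comes to 2.5 kcal/mol, and the lower value belongs to the cyanomethyl member. On paper, the cyanomethyl member's reaction forwards and the methoxymethyl member's backwards add up to an exchange, whose energy is the cyanomethyl member's reaction energy less the methoxymethyl member's. As the kind of energy changes, the methoxymethyl member's reaction energy shifts by +19.6 kcal/mol, the cyanomethyl member's by +19.0 kcal/mol: the difference goes from -1.9 kcal/mol to -2.5 kcal/mol, a change of 0.6 kcal/mol. For 566 pairs from 461 reactions of the class, one reaction energy shifts by 17.2 kcal/mol and a pair's difference by 0.6 kcal/mol (median sizes); in eight pairs out of ten the difference changes by 1.0 kcal/mol at most; 435 pairs can be ranked in electronic energy, and in free energy the ranking is unchanged in 403, reversed in none and lost, as too close, in 32; that count includes this pair. If the pair is a new one of this class, no correction is applied: the difference in electronic energy is taken over in free energy, and eight times out of ten that misses by 1.0 kcal/mol or less; the ranking is kept in 403 of 435 ranked pairs; single reaction energies are shifted at least twice as much, 17.2 kcal/mol against 0.6 kcal/mol in the median; agreement between the two settings is counted; the accuracy of the harmonic treatment is a separate matter. Carried over unchanged, this pair's difference would be off by 0.6 kcal/mol, within the 1.0 kcal/mol allowed; and the cyanomethyl member keeps the lower reaction energy from electronic energy to free energy.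

How often such an estimate holds was counted on some computed cases of the class; for further cases it may hold less often.

Oxidised sulfur needs a larger basis than def2-SVP. The electronic reaction energies are better taken from ωB97M-V/def2-TZVP, which on the same geometries gives -52.8 kcal/mol for the methoxymethyl member and -55.7 kcal/mol for the cyanomethyl member.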